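Two molecules meet in this step: `[H]/[N:5]=[CH:2]\N.C[CH:4]([NH2:3])[CH2:6]N>>[H]/[N:3]=[CH:4]\C.N[CH:2]([NH2:5])[CH2:6]N`.

What sits on the reacting atoms? In the first molecule, C2 carries an amino group and a double bond to N5, and N5 bears one hydrogen. In the second molecule, C4 carries a methyl group, the amino nitrogen N3 and the methylene carbon C6. C6 carries an amino group of its own, and N3 carries H3 among its hydrogens.

Which bonds must change? C2-C6 forms and N5-H3 forms, while C6-C4 breaks and H3-N3 breaks. C2-N5 drops to a single bond, and C4-N3 rises to a double bond. So the methylene carbon C6 passes from C4 to C2, and H3 passes from N3 to N5. At the saddle point the reacting atoms form a ring of six atoms: C2, C6, C4, N3, H3 and N5.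

At which level was this saddle point located? The saddle point and the minima on both sides were optimised at B3LYP-D3(BJ)/def2-SVP in the gas phase, and every other level here is a single point on those geometries. How far, then, does the barrier differ from level to level? Unless something else is named, an energy here is an electronic energy at B3LYP-D3(BJ)/def2-SVP in the gas phase, and a barrier is counted from the separated molecules.

What does the dispersion term of the geometry's own level do to the barrier? At B3LYP-D3(BJ)/def2-SVP, in electronic energy, the D3(BJ) dispersion term lowers the barrier, counted from the separated molecules, by 7.5 kcal/mol.

And what does the step to the other functional and basis set do? Set against B3LYP-D3(BJ)/def2-SVP, ωB97M-V/def2-TZVP//B3LYP-D3(BJ)/def2-SVP raises the barrier, counted from the separated molecules, by 11.7 kcal/mol, both in electronic energy in the gas phase.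

How high is the barrier itself at each level? On the geometries optimised at B3LYP-D3(BJ)/def2-SVP, the saddle point's and those of the minima on both sides, the barrier in electronic energy above the separated molecules in the gas phase comes to 60.2 kcal/mol at B3LYP-D3(BJ)/def2-SVP, 67.7 kcal/mol at B3LYP/def2-SVP and 71.9 kcal/mol at ωB97M-V/def2-TZVP.

What separates the two sides of the step? The calculation gives a reaction energy in electronic energy between the separate, relaxed molecules of the two sides at B3LYP-D3(BJ)/def2-SVP in the gas phase that comes to 8.9 kcal/mol. Next comes a reaction energy in electronic energy between the separate, relaxed molecules of the two sides at B3LYP/def2-SVP//B3LYP-D3(BJ)/def2-SVP in the gas phase that comes to 9.0 kcal/mol. Last stands a reaction energy in electronic energy between the separate, relaxed molecules of the two sides at ωB97M-V/def2-TZVP//B3LYP-D3(BJ)/def2-SVP in the gas phase that comes to 7.6 kcal/mol.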